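Which groups sit on the reacting atoms? The drawn reaction holds the answer: `C/[N:1]=[N+:8](\C)[N-:9]C1CC1.FC(F)[C:2]#[CH:3]>>C[N:1]1[N:8](C)[N:9](C2CC2)[CH:3]=[C:2]1C(F)F`. N1 carries a methyl group. The central N8 carries a methyl group and the formal positive charge, and N9 carries a cyclopropyl group and the formal negative charge. On the other partner, C2 carries the difluoromethyl group and C3 carries one hydrogen.

As drawn, from left to right, this step is a 1,3-dipolar cycloaddition of an azimine to an alkyne.

What has to change? N1-C2 and N9-C3 form as new bonds. N1-N8 drops to a single bond, and C2-C3 goes from a triple to a double bond as drawn. At the transition state the reacting atoms form a ring of five atoms.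

What could be foreseen from this alone? The forecaster reasoned that the azimine should have a small frontier-orbital gap to the polarised alkyne. It expected the difluoromethyl group to lower the empty orbital of the alkyne. The forecaster judged that the small groups on the dipole would leave the approach open. Bending the alkyne should cost energy, so the forecaster expected a barrier that would not vanish. For the reaction energy, the forecaster reasoned that two strong nitrogen-carbon bonds would be gained for two pi bonds lost. It expected the loss of the azimine's charge separation to be a large gain. The forecaster concluded that the step would be strongly exothermic.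

Any height needs stated terms, and here the level is ωB97M-V/def2-TZVP//B3LYP-D3(BJ)/def2-SVP in the gas phase and the energies are given in electronic energy, unless something else is named; a barrier is counted from the separated molecules. The saddle point has a barrier of 11.3 kcal/mol in electronic energy above the separated molecules at ωB97M-V/def2-TZVP//B3LYP-D3(BJ)/def2-SVP in the gas phase. The blind forecast of 12.0 kcal/mol for the barrier in electronic energy above the separated molecules at ωB97M-V/def2-TZVP//B3LYP-D3(BJ)/def2-SVP in the gas phase came out 0.7 kcal/mol too high, which counts as a hit.

But is bare electronic energy the right quantity to quote? Zero-point motion enters with a barrier of 12.4 kcal/mol in electronic energy with zero-point energy above the separated molecules at ωB97M-V/def2-TZVP//B3LYP-D3(BJ)/def2-SVP in the gas phase. Enthalpy is the next question, and the saddle point has a barrier of 11.9 kcal/mol in enthalpy above the separated molecules at ωB97M-V/def2-TZVP//B3LYP-D3(BJ)/def2-SVP in the gas phase. Free energy comes next, and the calculation arrives at a barrier of 25.5 kcal/mol in free energy (harmonic, 1 atm) above the separated molecules at ωB97M-V/def2-TZVP//B3LYP-D3(BJ)/def2-SVP in the gas phase.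

How are the soft vibrations handled? The treatment of low modes after Grimme gives each vibration an entropy between that of a harmonic oscillator and that of a free rotor, closer to the rotor the softer the vibration, while zero-point energy and enthalpy stay harmonic. That treatment yields a barrier of 26.1 kcal/mol in free energy (low modes after Grimme, 1 atm) above the separated molecules at ωB97M-V/def2-TZVP//B3LYP-D3(BJ)/def2-SVP in the gas phase.

And the standard state? The molar convention with harmonic modes yields a barrier of 23.6 kcal/mol in free energy (harmonic, 1 M) above the separated molecules at ωB97M-V/def2-TZVP//B3LYP-D3(BJ)/def2-SVP in the gas phase. With the low modes after Grimme it yields a barrier of 24.2 kcal/mol in free energy (low modes after Grimme, 1 M) above the separated molecules at ωB97M-V/def2-TZVP//B3LYP-D3(BJ)/def2-SVP in the gas phase.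

How much of the height depends on the method? Keeping the structures of the saddle point and of the minima on both sides as B3LYP-D3(BJ)/def2-SVP gave them, the barrier in electronic energy above the separated molecules in the gas phase is 6.7 kcal/mol at B3LYP-D3(BJ)/def2-SVP, 5.9 kcal/mol at B3LYP-D3(BJ)/6-31G(d), 9.1 kcal/mol at M06-2X/6-311+G(d,p), 5.4 kcal/mol at PBE0-D3(BJ)/def2-SVP and 11.3 kcal/mol at ωB97M-V/def2-TZVP. Each alternative then needs its offset from the level of the geometries. For the first, set against B3LYP-D3(BJ)/def2-SVP, B3LYP-D3(BJ)/6-31G(d)//B3LYP-D3(BJ)/def2-SVP moves the barrier, counted from the separated molecules, by 0.8 kcal/mol, which counts as about the same, both in electronic energy in the gas phase. For the second, set against B3LYP-D3(BJ)/def2-SVP, M06-2X/6-311+G(d,p)//B3LYP-D3(BJ)/def2-SVP raises the barrier, counted from the separated molecules, by 2.4 kcal/mol, both in electronic energy in the gas phase. For the third, set against B3LYP-D3(BJ)/def2-SVP, PBE0-D3(BJ)/def2-SVP//B3LYP-D3(BJ)/def2-SVP lowers the barrier, counted from the separated molecules, by 1.3 kcal/mol, both in electronic energy in the gas phase.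

Where does the step lead? The separate molecules show a reaction energy of -58.4 kcal/mol in electronic energy between the separate, relaxed molecules of the two sides at ωB97M-V/def2-TZVP//B3LYP-D3(BJ)/def2-SVP in the gas phase. The blind forecast of -55.0 kcal/mol for the reaction energy in electronic energy between the separate, relaxed molecules of the two sides at ωB97M-V/def2-TZVP//B3LYP-D3(BJ)/def2-SVP in the gas phase came out 3.4 kcal/mol too high. The path shows a reaction energy of -47.3 kcal/mol in electronic energy between the minima at the two ends of the path at ωB97M-V/def2-TZVP//B3LYP-D3(BJ)/def2-SVP in the gas phase. Its ends also have a reaction energy of -45.0 kcal/mol in electronic energy between the minima at the two ends of the path at B3LYP-D3(BJ)/def2-SVP in the gas phase.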